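Question: which bonds change in the step `C[CH:8](C)[NH:5]C#N>>C[C:8](C)=[N:5]C#N.[H][H]`, and how far does its barrier differ between two kinds of calculation, for this step and for a next step of its class?

Answer: in the reactant `C[CH:8](C)[NH:5]C#N`, the carbon C8 bears two methyl groups, the hydrogen H8 and the nitrogen N5. Besides C8, N5 bears the hydrogen H5 and a cyano group, attached through the carbon of that group by a single bond. C8 and N5 are neighbours, and each carries one of the two hydrogens that leave the molecule. All the drawn species are neutral, with no formal charge on any atom, and one reactant gives two products.

The steps of its class are taken from two public data sets and computed anew: those in which the same pattern of bonds between the same elements forms, breaks and changes in order.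

The reacting atoms are C8, N5, H5 and H8. The C8-H8 bond breaks, and the N5-H5 bond breaks in the same step. The H5-H8 bond forms, and this new bond makes up the second product, `[H][H]`. Two bonds therefore break and one forms among these four atoms, while C8-N5 rises to a double bond. At the saddle point, the reacting atoms form a ring of four atoms. The methyl groups and the cyano group take no part in any bond change as drawn. What is new in `C[C:8](C)=[N:5]C#N` is the double bond between C8 and N5, and neither of these atoms now bears a hydrogen.

On geometries from B3LYP-D3(BJ)/def2-SVP throughout: electronic energies in the gas phase, with barriers from the minimum at the reactant end of the path.

Between M06-2X/def2-TZVP and ωB97M-V/def2-TZVP this step's barrier moves by -0.4 kcal/mol: from 92.6 kcal/mol to 92.2 kcal/mol.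

Eight of ten of the 52 steps of its class computed alike show a move between -1.6 kcal/mol and -0.6 kcal/mol, with a median of -1.1 kcal/mol: this step lies over the upper end of that span.

Add the class's median to a barrier at M06-2X/def2-TZVP: in eight of ten or more of these steps the sum lay within 0.5 kcal/mol of the barrier at ωB97M-V/def2-TZVP; on a next step of the class allow for as much.

For this step the sum is 91.5 kcal/mol and the barrier at ωB97M-V/def2-TZVP 92.2 kcal/mol: 0.7 kcal/mol apart, outside the allowance; without the median added the miss is 0.4 kcal/mol; this step is itself among the 52 steps counted.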